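The ring in which the bonds change has five atoms, and `C=C/[CH:9]=[N+:4](\C)[CH2-:7].C[C:2]#[C:6]C(F)F>>C=C[C@H:9]1[N:4](C)[CH2:7][C:2](C)=[C:6]1C(F)F` labels them: C9, N4 and C7 on the left-hand partner, C2 and C6 on the other. The step drawn here, read from left to right, is a 1,3-dipolar cycloaddition of an azomethine ylide to an alkyne. Nothing here is taken on trust, so start with what the drawing alone can show.

In `C=C/[CH:9]=[N+:4](\C)[CH2-:7]`, C9 carries the vinyl group and a hydrogen and is drawn with a double bond to N4; N4 carries a methyl group and the formal positive charge; C7 is a methylene end with the formal negative charge. In `C[C:2]#[C:6]C(F)F`, a triple bond joins C2, which bears a methyl group, to C6, which bears the difluoromethyl group. The drawing settles which end meets which: C9 is bonded to C6 on the right of the arrow, and C7 to C2. Two bonds form, C9-C6 and C7-C2, and they close the ring. C9-N4 drops to a single bond. C2 and C6 are joined by a double bond on the right, with the methyl group and the difluoromethyl group still in place. N4 is drawn neutral there, with its three single bonds to C9, C7 and the methyl group. The vinyl group is drawn alike on both sides.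

That much is drawing. The rest needs numbers, and numbers need a stated basis. Throughout, the setting, unless another is named: electronic energy, B3LYP-D3(BJ)/def2-SVP, the gas phase, with a barrier measured from the complex of the two partners. Likewise, bond orders are Wiberg bond orders in the IAO basis.

How far apart are C9 and C6, and C7 and C2, near the start? 3% of the way along the stretch of the path in which the bonds change, the electronic energy at B3LYP-D3(BJ)/def2-SVP in the gas phase lies 3.1 kcal/mol above the complex of the two partners; C9-C6 measures 2.82 Å (bond order 0.06), C7-C2 measures 2.74 Å (0.07). Where, then, is the top of the climb? The transition state comes at 25% of the stretch of the path in which the bonds change. How high is it? The calculation gives a barrier of 5.3 kcal/mol at B3LYP-D3(BJ)/def2-SVP in the gas phase, in electronic energy, above the complex of the two partners. Right beside it stands a barrier of 5.3 kcal/mol at ωB97M-V/def2-TZVP//B3LYP-D3(BJ)/def2-SVP in the gas phase, in electronic energy, above the complex of the two partners. How much of the change in bond order have the two forming bonds made at that saddle point? The two forming bonds have made 20% of their change in bond order at the transition state, on average: by that measure (under 40% early, over 60% late) it is early; where it lies on the way, in per cent of the stretch, is another measure. Along the path the bonds change in one stage.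

What do C9-C6 and C7-C2 measure toward the close of the stretch? 99% of the way along the stretch of the path in which the bonds change, the electronic energy at B3LYP-D3(BJ)/def2-SVP in the gas phase lies 49.6 kcal/mol below the complex of the two partners; C9-C6 measures 1.60 Å (bond order 0.92), C7-C2 measures 1.54 Å (0.98). The path goes on beyond the point at 99% of that stretch: the energy there is still 18.7 kcal/mol above the minimum at the product end of the path. The step has a -68.3 kcal/mol reaction energy at B3LYP-D3(BJ)/def2-SVP in the gas phase, in electronic energy, between the minima at the two ends of the path.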